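`COc1cccc([C:7](=O)[O:3]/[CH:5]=[CH:1]\[C:9](C)=[O:8])c1>>COc1cccc([C:7](=O)[O:8]/[C:9](C)=[CH:1]\[CH:5]=[O:3])c1`

`C[C:9](=[O:8])/[CH:1]=[CH:5]\[O:3][CH:7]=O>>C/[C:9]([O:8][CH:7]=O)=[CH:1]/[CH:5]=[O:3]`

The two reactions drawn here belong to one class: read from left to right, each is a 1,5-shift of an acyl group between the two oxygens of an enol ester of a 1,3-dicarbonyl compound.

The 3-methoxyphenyl member and the hydrogen member share one backbone: O3 is bonded to C5, C5 and C1 are joined by a carbon-carbon double bond, C1 is bonded to C9, and C9 carries a methyl group and the carbonyl oxygen O8. In each reactant, O3 also bears the acyl carbon C7, which has an unlabelled carbonyl oxygen of its own. The acyl group of the 3-methoxyphenyl member is a benzoyl group that carries a methoxy group, and that of the hydrogen member is a formyl group. In both reactions, the new bond O8-C7 forms and the bond O3-C7 breaks in the same step. Along the chain, C9-C1 rises to a double bond, C5-O3 rises to a double bond, O8-C9 drops to a single bond, and C1-C5 drops to a single bond. The one group that is changed is the substituent on C7: a 3-methoxyphenyl ring in one member, a hydrogen atom in the other. It sits directly on C7, the atom that gains one bond to oxygen and loses another. The methoxy group of the ring stands further off, on the ring carbon two positions from the point of attachment. Each product is again an enol ester: O8 bears the acyl group, C9 keeps its methyl group and is doubly bonded to C1, and C5 and O3 form an aldehyde group.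

All barriers here come from one level, B3LYP-D3(BJ)/def2-SVP, in the gas phase; a barrier means, for both members, the height above the reactant at its lowest located minimum; one set of geometries, from B3LYP-D3(BJ)/def2-SVP, serves both kinds of energy, and the harmonic frequencies come from there too; a gap is called only where it is larger than 1.0 kcal/mol; the free energies are for 298.15 K, each molecule taken as an ideal gas at 1 atm.

In electronic energy one finds a barrier of 20.8 kcal/mol for the 3-methoxyphenyl member and of 14.5 kcal/mol for the hydrogen member; the gap is 6.3 kcal/mol, and the lower barrier is the hydrogen member's.

In free energy the calculation gives 20.6 kcal/mol for the 3-methoxyphenyl member and 15.0 kcal/mol for the hydrogen member; the hydrogen member's is the lower by 5.6 kcal/mol.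

Going from electronic energy to free energy, the barrier of the 3-methoxyphenyl member moves by -0.2 kcal/mol, that of the hydrogen member by +0.5 kcal/mol; the gap, the hydrogen member's barrier less the 3-methoxyphenyl member's, goes from -6.3 kcal/mol to -5.6 kcal/mol: a move of 0.7 kcal/mol.

Taking the counted pairs of the class together, 311 pairs of 235 reactions, a gap moves by 0.4 kcal/mol in the median where a barrier moves by 0.6 kcal/mol (sizes alone), and by 0.7 kcal/mol or less in eight pairs of ten; the order that is called in electronic energy, in 175 pairs, stands in free energy in 148, is turned round in none and is too close to call in 27; this pair is among those counted.

As for a further pair of this class, what the gap is in electronic energy serves as the estimate in free energy, and 0.7 kcal/mol is what eight of ten keep within; against a gap's 0.4 kcal/mol, a barrier's own median move is 0.6 kcal/mol: more, but not twice as much; these numbers are on the change of the kind of energy alone, not on how true the harmonic treatment is.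

This pair's own move of the gap, 0.7 kcal/mol, lies within the 0.7 kcal/mol of eight in ten; and the order stands: the lower barrier is the hydrogen member's in electronic energy and in free energy.

How often such an estimate holds was counted on some computed cases of the class; for further cases it may hold less often.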